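We begin with the drawing on the board: `o1c(/[CH:8]=[CH:4]/C(/C=C/c2ccc(cc2)N(C)C)=O)ccc1.[CH:7]1C[CH:5]=[CH:3][CH:6]=1.FC(F)(F)c1cc(C(F)(F)F)cc(c1)NC(Nc1cc(C(F)(F)F)cc(C(F)(F)F)c1)=S>>C1[C@@H:5]2[CH:3]=[CH:6][C@H:7]1[C@@H:4]([C@H:8]2c1ccco1)C(=O)/C=C/c1ccc(N(C)C)cc1.N(C(=S)Nc1cc(C(F)(F)F)cc(C(F)(F)F)c1)c1cc(cc(C(F)(F)F)c1)C(F)(F)F`. C4 carries the carbonyl carbon and C8 carries the furan ring. On its other side the carbonyl carbon holds a second carbon-carbon double bond, and that one ends in a benzene ring with a dimethylamino group on it. In the cyclopentadiene, C5 and C7 each carry a hydrogen, and each is bonded to the ring's methylene carbon. The diaryl thiourea has four trifluoromethyl groups and appears unchanged on both sides of the arrow.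

In kind, the step is a Diels-Alder reaction of an unsaturated carbonyl compound with a thiourea beside it.

Now we compare the two sides of the arrow. C8-C5 is a new bond, joining the carbon with the furan ring to one terminus of the cyclopentadiene's double bonds, and C4-C7 is a new bond, joining the carbon beside the carbonyl to the other terminus. C4-C8 drops to a single bond. In the ring, C5-C3 and C6-C7 each drop to a single bond, and C3-C6 becomes a double bond. In the product the methylene carbon bridges C5 and C7.

C4 and C8 bear different groups. We will want bond orders here, and GFN2-xTB provided the bond orders, of Wiberg's kind. Are the new bonds equally long at the transition state? How far has each one come, and how much of the drawn double bonds remains there?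

That leaves the energies. How high is the barrier, and how does the product side compare?

A neural network potential named OrbMol v2 provided both geometries and energies. The potential mimics ωB97M-V/def2-TZVPD. Energies and geometries both include a correction from a small network trained on like steps at the potential's target DFT level.

In the calculation, C8-C5 at the transition state, 2.09 Å, is shorter than C4-C7, 2.35 Å. For scale, we set beside them C8-C5 measuring 1.57 Å at the path's end and C4-C7 measuring 1.58 Å at the product end. The new bonds carry C8-C5 with a bond order of 0.37 in the transition structure and C4-C7 with a bond order of 0.24. The substrate's reacting double bond shows C4-C8 with a bond order of 1.38. The cyclopentadiene carbons give C5-C3 with a bond order of 1.41, C3-C6 with a bond order of 1.40 and C6-C7 with a bond order of 1.50.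

For what comes next, energies are gas-phase electronic energy, counted from the minimum at the start of the path; at the reactant end the molecules lie together as one complex. The calculation puts the step at a 25.6 kcal/mol barrier. For the step as a whole, we get an energy change of -12.3 kcal/mol from the first minimum to the last, where the products lie together as one complex. Only one starting conformer and arrangement of the partners was followed. The drawing leaves out a hydrogen bond from a hydrogen on nitrogen of the diaryl thiourea to a carbonyl oxygen, present at all three points. The drawing leaves out a hydrogen bond from another hydrogen on nitrogen of the diaryl thiourea to a carbonyl oxygen, present at all three points.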